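On seeing the two structures, the forecaster thought of a four-membered ring closing between a cumulated system and a carbonyl group. You can check that against the drawing yourself: `C[CH:5]=[C:7]=O.C[C:1](N)=[O:3]>>C[C:1]1(N)[O:3][C:7](=O)[CH:5]1C`. Let us fix the names, too: partner A is `C[CH:5]=[C:7]=O`, which bears C5 and C7, and partner B is `C[C:1](N)=[O:3]`, which bears C1 and O3. Two new bonds are needed. C1-C5 forms and O3-C7 forms, and the reacting atoms make a ring of four.

Which of the two bonds would you expect to be shorter at the saddle point? The forecaster reasoned that the amino nitrogen pushes electron density onto O3, so that this oxygen should be a good nucleophile toward C7. It reasoned that C7 should be the electrophilic site of the cumulated system. The forecaster therefore expected a short O3-C7 contact at the transition state. The forecaster argued that the same nitrogen lone pair should make C1 a poor electrophile, so that C1-C5 would stay long. The methyl group on C5 was expected to slow that closure further.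

And how high would the climb be? The forecaster held that the closure of a small ring should be costly. It reasoned that pyramidalizing C1 would cost the amide its nitrogen-to-carbonyl delocalization, and that the nucleophilic oxygen would repay only part of it. With one bond expected to be largely made and the other hardly made, the forecaster judged that the transition state would be central overall.

Now to the calculation, and geometry comes before energy. The saddle point that the calculation gives has lengths of 2.31 Å for C1-C5 and 1.53 Å for O3-C7 at the transition state. For scale, the ring once closed shows a C1-C5 distance of 1.57 Å at the product end of the path and an O3-C7 distance of 1.36 Å. How far along are the bonds? A word on the bookkeeping: the charges are IAO charges and the bond orders are of Wiberg's kind, in the IAO basis, at B3LYP-D3(BJ)/def2-SVP. On that footing, the bond order of C1-C5 at the transition state, 0.32, is smaller than that of O3-C7, 0.71. Counted as progress, C1-C5 stands at 34% of its change in bond order at the transition state, and O3-C7 stands at 66% of its change in bond order. For the pair, on average the two forming bonds stand at 50% of their change in bond order.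

For the energies you need a convention: unless something else is named, an energy here is an electronic energy at ωB97M-V/def2-TZVP on geometries from B3LYP-D3(BJ)/def2-SVP in the gas phase, and a barrier is counted from the complex of the two partners. The calculation then gives a barrier of 31.5 kcal/mol in electronic energy above the complex of the two partners at ωB97M-V/def2-TZVP//B3LYP-D3(BJ)/def2-SVP in the gas phase. Beyond the saddle point it gives a reaction energy of -10.2 kcal/mol in electronic energy between the minima at the two ends of the path at ωB97M-V/def2-TZVP//B3LYP-D3(BJ)/def2-SVP in the gas phase.

What became of each guess? On the height of the climb, the blind forecast of 32.0 kcal/mol for the barrier in electronic energy above the complex of the two partners at ωB97M-V/def2-TZVP//B3LYP-D3(BJ)/def2-SVP in the gas phase came out 0.5 kcal/mol too high, which counts as a hit. On the look of the saddle point, the blind forecast that the transition state would be central holds: the transition state is central. On the carbon-carbon contact, the blind forecast of 2.25 Å for C1-C5 at the transition state came out 0.06 Å too short, which counts as a hit. On the oxygen-carbon contact, the forecast of 1.85 Å for O3-C7 came out 0.32 Å too long.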